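`O=[C:9]=[CH:2]Br.C[C:3]1=[CH:6]C1`

Bromine and hydrogen sit on C2 and a doubly bonded oxygen on C9 of the ketene `O=[C:9]=[CH:2]Br`, while the alkene `C[C:3]1=[CH:6]C1` carries a methyl group on C3 and hydrogen on C6, and one methylene carbon links C3 and C6 in a three-membered ring. The step as a whole is drawn `O=[C:9]=[CH:2]Br.C[C:3]1=[CH:6]C1>>C[C@:3]12C[C@H:6]1[C@@H:2](Br)[C:9]2=O`. As drawn, from left to right, this step is a [2+2] cycloaddition of a ketene with an alkene to a cyclobutanone. C2-C6 forms between the bromine-bearing ketene carbon and the hydrogen-bearing alkene carbon, and C9-C3 forms between the carbonyl carbon and the methyl-bearing alkene carbon. C2-C9 drops to a single bond, and C3-C6 drops to a single bond. In the product `C[C@:3]12C[C@H:6]1[C@@H:2](Br)[C:9]2=O`, C2, C3, C6 and C9 make up a four-membered ring that shares C3-C6 with the three-membered ring. C3 there bonds to four carbons, and the drawing fixes the configuration at C2, C3 and C6. Barriers are heights above the separated molecules; the barriers told here are electronic energies, all at B3LYP-D3(BJ)/def2-SVP; no structure was relaxed in a solvent model: each such model acts on the gas-phase geometries as they are. From the gas phase to a conductor-like polarizable continuum model of acetonitrile this step's barrier goes from 8.5 kcal/mol to 4.7 kcal/mol; the shift with the change of medium is -3.8 kcal/mol. Taking the 72 counted steps of the class together, the shift of the barrier has -3.5 kcal/mol as its median and -5.8 kcal/mol to -1.8 kcal/mol as the span of eight in ten; this step is one of the counted; it lies within that span. Should a further step of the class come up, the barrier in the conductor-like model of acetonitrile is estimated as the one in the gas phase less 3.5 kcal/mol, in most cases within 2.3 kcal/mol, the farthest that the span runs from its median; the margin takes up the spread of the shift: how near a continuum model comes to a real solvent is another matter; more than half of the median shift is margin here (2.3 kcal/mol of 3.5 kcal/mol): the direction carries to a further step, the size much less so. Taking this step as the case, 8.5 kcal/mol less 3.5 kcal/mol is 5.0 kcal/mol; computed in the conductor-like model of acetonitrile, the barrier is 4.7 kcal/mol, and that leaves 0.3 kcal/mol, inside the margin; without the 3.5 kcal/mol of the rule the gap is 3.8 kcal/mol.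

How often such an estimate holds was counted on some computed cases of the class; for further cases it may hold less often.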